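What lay open to the forecaster were the structures, the bonds that change, the level and the medium. Every number of the calculation lay out of its sight. The reaction as drawn is `FC(F)(F)[C:2](=[N+:6]=[N-:9])/[CH:7]=[N:3]/Cc1ccccc1>>FC(F)(F)[c:2]1[n:6][n:9][n:3](Cc2ccccc2)[cH:7]1`.

As drawn, from left to right, this step is a ring closure of an alpha-diazoimine to a 1,2,3-triazole.

Read along the open chain, the atoms run N9, N6, C2, C7, N3. The diazo group ends in N9, its carbon C2 carries the trifluoromethyl group and is joined to C7, and C7 is double-bonded to N3, which bears the benzyl group. One bond forms as drawn, N3-N9, and it joins the two ends of the chain. The triazole of the product is a five-membered ring that carries both the trifluoromethyl group and the benzyl group.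

The forecaster pictured the pi system of the chain redistributing into the new ring. It reasoned that the trifluoromethyl group would stabilize the diazo carbon and slightly raise the cost of disturbing it. The forecaster judged that the gain from forming the triazole would outweigh that cost. The main expense should lie in bringing the two ends of the chain into bonding range against the rigidity of the conjugated array, with a small entropic penalty for freezing the conformation. The forecaster concluded that these costs would fix the barrier. It expected a strongly stabilized product to put the transition state on the reactant side, early on the path. The forming N3-N9 bond should then be long at that point and the pi system should be only partly reorganized.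

Energies are given in free energy (harmonic, 1 M) at ωB97M-V/def2-TZVP//B3LYP-D3(BJ)/def2-SVP in the gas phase and a barrier is counted from the minimum at the reactant end of the path, unless something else is named. For this ring closure the calculation gives a barrier that comes to 8.3 kcal/mol above the minimum at the reactant end of the path, in free energy (harmonic, 1 M) at ωB97M-V/def2-TZVP//B3LYP-D3(BJ)/def2-SVP in the gas phase. The blind forecast of 14.0 kcal/mol for the barrier in free energy (harmonic, 1 M) above the minimum at the reactant end of the path at ωB97M-V/def2-TZVP//B3LYP-D3(BJ)/def2-SVP in the gas phase lies 5.7 kcal/mol over the calculated value. The complete step carries a reaction energy that comes to -25.3 kcal/mol between the minima at the two ends of the path, in free energy (harmonic, 1 M) at ωB97M-V/def2-TZVP//B3LYP-D3(BJ)/def2-SVP in the gas phase.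

The geometry comes next. The new bond N3-N9 ends with an N3-N9 distance of 1.35 Å at the product end of the path. Back at the saddle point, the optimised structure has an N3-N9 distance of 2.34 Å at the transition state. The forecast of 2.10 Å for N3-N9 is 0.24 Å shorter than the calculated value.

The electronic side of the same structure can be followed as well. Bond orders are Wiberg bond orders in the IAO basis and charges are IAO charges, at B3LYP-D3(BJ)/def2-SVP. At one end of the new bond, the path opens with a charge of -0.30 e on N3 at the reactant end of the path and reaches the saddle point with a charge of -0.26 e on N3 at the transition state. For the other end, the same two points give a charge of -0.04 e on N9 at the reactant end of the path and a charge of -0.02 e on N9 at the transition state. The new bond carries an N3-N9 bond order of 0.28, and N3-N9 stands at 18% of its change in bond order. Within the chain, the saddle point shows a C7-C2 bond order of 1.14, an N3-C7 bond order of 1.78 and an N6-N9 bond order of 2.26. On the position of the saddle point along the path, the blind forecast that the transition state would be early holds: the saddle point is early.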